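In `C[N+:7](=[CH2:2])[N-:9]C(=O)C(F)(F)F` a methyl group sits on N7 and a trifluoroacetyl group on N9, and N7 stands between N9 and the methylene end C2. In `O=C(C(F)(F)F)[CH:8]=[CH2:1]` a trifluoroacetyl group sits on C8, and its neighbour C1 is a methylene end. Each of the two reacting chains therefore has one end bearing a trifluoroacetyl group and one end that is a plain methylene.

What becomes of these atoms? The whole change is drawn as `C[N+:7](=[CH2:2])[N-:9]C(=O)C(F)(F)F.O=C(C(F)(F)F)[CH:8]=[CH2:1]>>C[N:7]1[CH2:2][CH2:1][C@@H:8](C(=O)C(F)(F)F)[N:9]1C(=O)C(F)(F)F`. The step drawn here, read from left to right, is a 1,3-dipolar cycloaddition of an azomethine imine to an alkene. Two bonds form, C2-C1 and N9-C8. C2-N7 drops to a single bond, and C1-C8 drops to a single bond. The product is a five-membered ring in which N7 and N9 are neighbours, and the methyl group and both trifluoroacetyl groups stay on the atoms that carried them.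

Where does the saddle point come from? The saddle point and the minima on both sides were optimised at B3LYP-D3(BJ)/def2-SVP in gas phase, and the transition state found there is endo, with the carbonyl group on C8 s-cis to the reacting C1-C8 double bond. Every other level named in this text is a single point on those geometries.

Two questions stay open. How far does the barrier differ when the same structures are taken to another level? And what value does each level give for the barrier and for the reaction energy? Energies are given in electronic energy at B3LYP-D3(BJ)/def2-SVP in the gas phase and a barrier is counted from the separated molecules, unless something else is named.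

The same basis set comes first, with the dispersion term taken away. With B3LYP-D3(BJ)/def2-SVP as the reference, B3LYP/def2-SVP//B3LYP-D3(BJ)/def2-SVP gives a barrier, counted from the separated molecules, that is 11.3 kcal/mol higher, in electronic energy in the gas phase. Then the basis set changes and the functional stays. With B3LYP-D3(BJ)/def2-SVP as the reference, B3LYP-D3(BJ)/def2-TZVP//B3LYP-D3(BJ)/def2-SVP gives a barrier, counted from the separated molecules, that is 6.3 kcal/mol higher, in electronic energy in the gas phase. Another functional comes next, on that same basis set. With B3LYP-D3(BJ)/def2-SVP as the reference, ωB97M-V/def2-TZVP//B3LYP-D3(BJ)/def2-SVP gives a barrier, counted from the separated molecules, that is 7.4 kcal/mol higher, in electronic energy in the gas phase. A further functional remains, on two basis sets in turn. With B3LYP-D3(BJ)/def2-SVP as the reference, ωB97X-D/6-311+G(d,p)//B3LYP-D3(BJ)/def2-SVP gives a barrier, counted from the separated molecules, that is 7.6 kcal/mol higher, in electronic energy in the gas phase. With B3LYP-D3(BJ)/def2-SVP as the reference, ωB97X-D/def2-SVP//B3LYP-D3(BJ)/def2-SVP gives a barrier, counted from the separated molecules, that is 4.0 kcal/mol higher, in electronic energy in the gas phase.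

What are the barriers themselves? The starting value for the step is a barrier of 2.3 kcal/mol at B3LYP-D3(BJ)/def2-SVP in the gas phase, in electronic energy, above the separated molecules. In the same order, the next entry is a barrier of 13.6 kcal/mol at B3LYP/def2-SVP//B3LYP-D3(BJ)/def2-SVP in the gas phase, in electronic energy, above the separated molecules. Changing the basis set brings a barrier of 8.6 kcal/mol at B3LYP-D3(BJ)/def2-TZVP//B3LYP-D3(BJ)/def2-SVP in the gas phase, in electronic energy, above the separated molecules. Another functional brings a barrier of 9.7 kcal/mol at ωB97M-V/def2-TZVP//B3LYP-D3(BJ)/def2-SVP in the gas phase, in electronic energy, above the separated molecules. The last two entries are a barrier of 9.9 kcal/mol at ωB97X-D/6-311+G(d,p)//B3LYP-D3(BJ)/def2-SVP in the gas phase, in electronic energy, above the separated molecules and a barrier of 6.3 kcal/mol at ωB97X-D/def2-SVP//B3LYP-D3(BJ)/def2-SVP in the gas phase, in electronic energy, above the separated molecules.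

Now the product side, with the levels taken once more in that order. The step starts from a -44.0 kcal/mol reaction energy at B3LYP-D3(BJ)/def2-SVP in the gas phase, in electronic energy, between the separate, relaxed molecules of the two sides. Next stand a -34.9 kcal/mol reaction energy at B3LYP/def2-SVP//B3LYP-D3(BJ)/def2-SVP in the gas phase, in electronic energy, between the separate, relaxed molecules of the two sides and a -34.1 kcal/mol reaction energy at B3LYP-D3(BJ)/def2-TZVP//B3LYP-D3(BJ)/def2-SVP in the gas phase, in electronic energy, between the separate, relaxed molecules of the two sides. Then comes a -44.7 kcal/mol reaction energy at ωB97M-V/def2-TZVP//B3LYP-D3(BJ)/def2-SVP in the gas phase, in electronic energy, between the separate, relaxed molecules of the two sides. The last pair are a -45.2 kcal/mol reaction energy at ωB97X-D/6-311+G(d,p)//B3LYP-D3(BJ)/def2-SVP in the gas phase, in electronic energy, between the separate, relaxed molecules of the two sides and a -52.2 kcal/mol reaction energy at ωB97X-D/def2-SVP//B3LYP-D3(BJ)/def2-SVP in the gas phase, in electronic energy, between the separate, relaxed molecules of the two sides.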